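Start with what the drawing alone can tell: `C[c:10]1[n:2][n:9][cH:1][n:7][n:5]1.[CH2:11]=[CH2:3]>>C[C@@:10]12[N:2]=[N:9][C@@H:1]([N:7]=[N:5]1)[CH2:3][CH2:11]2`. The ring `C[c:10]1[n:2][n:9][cH:1][n:7][n:5]1` has six atoms, four of them nitrogen. It carries a methyl group on C10 and a hydrogen on C1. The partner `[CH2:11]=[CH2:3]` brings C11 and C3, and two bonds form, C10-C11 and C1-C3. In the second reaction the partner is `[CH2:3]=[CH:11]C1CC1`, where a cyclopropyl group replaces a hydrogen on C11. The change sits on an atom that gains a bond, and that bond goes to the carbon bearing the methyl group.

What should such a change do to the barrier? The forecaster reasoned that four ring nitrogens make a strongly electron-deficient diene. It expected the barrier to depend mainly on how easily the alkene gives up electron density. A cyclopropyl ring on the double bond should act as a donor and should stabilize the forming bonds. The forecaster thought the methyl group beside the new substituent would exact a penalty, but it judged the donor's gain to outweigh that. The forecaster concluded that the cyclopropyl member would have the lower barrier, and it guessed a definite size for the gap.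

Barriers are counted from the separated molecules; unless something else is named they are given in electronic energy, in the gas phase, at ωB97M-V/def2-TZVP//B3LYP-D3(BJ)/def2-SVP. The blind forecast that the cyclopropyl member would have the lower barrier does not hold: the barrier in electronic energy above the separated molecules at ωB97M-V/def2-TZVP//B3LYP-D3(BJ)/def2-SVP in the gas phase for the cyclopropyl member, 14.2 kcal/mol, is higher than that for the hydrogen member, 12.3 kcal/mol. On the size of the gap, the blind forecast of 2.0 kcal/mol for the gap by which the cyclopropyl member would lie below the other, both barriers taken in electronic energy above the separated molecules at ωB97M-V/def2-TZVP//B3LYP-D3(BJ)/def2-SVP in the gas phase, came out 3.9 kcal/mol too large. Going into the transition states, the barrier in electronic energy above the separated molecules at ωB97M-V/def2-TZVP//B3LYP-D3(BJ)/def2-SVP in the gas phase of the cyclopropyl member lies 1.9 kcal/mol above that of the hydrogen member.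

What has to be known next is how each transition state is built. The bond orders are of Wiberg's kind, in the IAO basis and the charges are IAO charges, at B3LYP-D3(BJ)/def2-SVP. How far along the path does each saddle point stand? The transition state is early in both members. Turning to the two forming bonds, at the transition state of the hydrogen member, C1-C3 and C10-C11 are about equally far along. And how evenly do they change once the cyclopropyl group stands on C11? The synchronicity at the transition state of the cyclopropyl member, 0.84, is smaller than that at the transition state of the hydrogen member, 0.97.

The atom that carries the new group needs its own check. The charge on C11 at the transition state of the cyclopropyl member, -0.09 e, is more positive than that at the transition state of the hydrogen member, -0.26 e. Does anything else differ between the members at this point? The two members are about the same in the mean share of their change in bond order that the two forming bonds have made, the charge on C10, the charge on C1 and the charge on C3, all at the transition state.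

Where does the step end? The reaction energy in electronic energy between the separate, relaxed molecules of the two sides at ωB97M-V/def2-TZVP//B3LYP-D3(BJ)/def2-SVP in the gas phase for the cyclopropyl member, -25.9 kcal/mol, is higher than that for the hydrogen member, -27.8 kcal/mol. One check remains on the barriers themselves. The barrier in electronic energy above the separated molecules at B3LYP-D3(BJ)/def2-SVP in the gas phase for the cyclopropyl member, 10.0 kcal/mol, is higher than that for the hydrogen member, 8.6 kcal/mol.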